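`N#Cc1cccc(/[CH:5]=[CH:2]\[CH2:4][O:9][C:3]#[N:6])c1>>N#Cc1cccc([C@H:5]([N:6]=[C:3]=[O:9])[CH:2]=[CH2:4])c1`

`CC(C)O/[CH:5]=[CH:2]\[CH2:4][O:9][C:3]#[N:6]>>CC(C)O[C@@H:5]([CH:2]=[CH2:4])[N:6]=[C:3]=[O:9]`

One class holds both reactions shown: taken from left to right as drawn, either one is a [3,3]-sigmatropic rearrangement of an allylic cyanate or thiocyanate to an isocyanate or isothiocyanate.

Common to both reactions is the chain of labelled atoms C5, C2, C4, O9, C3 and N6. On the left-hand side of the 3-cyanophenyl member and of the isopropoxy member alike, that chain is an allylic cyanate: C5 and C2 share a double bond, C4 is a methylene carbon between C2 and O9, and C3 is bound to O9 and triple-bonded to N6. On the right-hand side of each stands an allylic isocyanate with a terminal vinyl group. N6-C5 is a new bond there, and O9-C4 is lost. C2-C5 drops to a single bond, C4-C2 rises to a double bond, and C3-O9 rises to a double bond, while N6-C3 is drawn double in place of triple. The one group that is changed stands on C5, an atom whose bonds change, on both sides. In the 3-cyanophenyl member it is a benzene ring joined to C5 through a ring carbon, and the cyano group of that ring sits further off. In the isopropoxy member it is an isopropyl group joined to C5 through an oxygen atom. On the left-hand side that group stands on the alkene carbon C5; on the right-hand side, on the carbon that bears N6 and C2.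

What is compared throughout is the reaction energy at B3LYP-D3(BJ)/def2-SVP in the gas phase; right-hand side less left-hand side, taken between the reactant and the product, each at its lowest located minimum: that is either member's reaction energy; structures are not part of the comparison: reactants and products are those of B3LYP-D3(BJ)/def2-SVP, and so are the harmonic frequencies; a difference of 1.0 kcal/mol or less is too close to call; above that, the lower reaction energy is the more negative or less positive one; free energy is meant at 298.15 K, with each molecule as an ideal gas at 1 atm. In electronic energy the reaction energy of the 3-cyanophenyl member is -27.8 kcal/mol and that of the isopropoxy member -25.0 kcal/mol, so that the 3-cyanophenyl member lies 2.8 kcal/mol lower. In free energy the 3-cyanophenyl member shows a reaction energy of -28.8 kcal/mol, the isopropoxy member one of -25.6 kcal/mol, so that the 3-cyanophenyl member lies 3.2 kcal/mol lower. Subtracting the 3-cyanophenyl member's reaction energy from the isopropoxy member's gives the energy of a formal exchange: the isopropoxy member's reaction forwards, the 3-cyanophenyl member's backwards. As the kind of energy changes, the 3-cyanophenyl member's reaction energy shifts by -1.0 kcal/mol, the isopropoxy member's by -0.6 kcal/mol; the difference was +2.8 kcal/mol and becomes +3.2 kcal/mol: a change of 0.4 kcal/mol. In this class, where 205 pairs of 147 reactions are counted, the median sizes are 0.6 kcal/mol for the shift of a reaction energy and 0.7 kcal/mol for the change of a difference; in eight pairs out of ten the change stays at 1.3 kcal/mol or less; ranking is possible in electronic energy for 151 pairs: in free energy the ranking comes out the same in 121, opposite in none, too close to call in 30; this pair is part of that count. If a further pair from the class is to be judged, take the difference as it stands in electronic energy and use that value in free energy: eight pairs out of ten stay within 1.3 kcal/mol; in 121 of the 151 ranked pairs the lower member stays the same; here the difference is no steadier than a single reaction energy, whose median shift is 0.6 kcal/mol against 0.7 kcal/mol; what is measured is the change of the kind of energy, not the error of the harmonic treatment. In this pair the difference changes by 0.4 kcal/mol, within the rule's 1.3 kcal/mol; and the 3-cyanophenyl member keeps the lower reaction energy from electronic energy to free energy.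

How often such an estimate holds was counted on some computed cases of the class; for further cases it may hold less often.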